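The ring of atoms in which the bonds change has five members at the saddle point, and you can pick them out of the reaction as drawn: `COC(=O)C[N+:9](=[CH2:2])[O-:6].CO[C:1]#[CH:7]>>COC(=O)C[N:9]1[CH2:2][C:1](OC)=[CH:7][O:6]1`. As drawn, from left to right, this step is a 1,3-dipolar cycloaddition of a nitrone to an alkyne.

Which five atoms are they? The nitrone supplies three of them, C2, N9 and O6, and the alkyne supplies two, C1 and C7.

Take the nitrone first, `[CH2:2]=[N+:9]([O-:6])CC(=O)OC`. N9 carries a formal positive charge and is bonded to three atoms: to C2 by a double bond, to O6 by a single bond, and to the carbon of a methylene group, which in turn bears the methyl ester group. O6 carries a formal negative charge and has N9 as its one neighbour. C2 is a methylene end, with two hydrogens.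

Now the alkyne, `[CH:7]#[C:1]OC`. C1 and C7 share a triple bond. C1 bears a methoxy group through its oxygen, and C7 bears one hydrogen.

Which end meets which? The labels tell you. The new bond C2-C1 forms between the methylene end of the nitrone and the carbon with the methoxy group. The new bond O6-C7 forms between the nitrone oxygen and the carbon with the hydrogen. No bond breaks as drawn.

And the multiple bonds? C2-N9 drops to a single bond, and C1-C7 drops to a double bond. N9-O6 is drawn as a single bond on both sides of the arrow.

What is new in the product, `COC(=O)C[N:9]1[CH2:2][C:1](OC)=[CH:7][O:6]1`? It has a five-membered ring, neutral at N9 and O6, with the methoxy group on a carbon of the ring double bond and the ester-bearing methylene group on N9.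

Both barriers count from the separated molecules, at B3LYP-D3(BJ)/def2-SVP, with geometries and harmonic frequencies of that level, as ideal gases at 298.15 K and 1 atm each; in this class two molecules meet at the saddle point. The Gibbs free energy of activation is the electronic barrier plus the changes in zero-point energy and thermal enthalpy, plus the entropy term, which is minus the temperature times the change in entropy. This reaction's barrier: 6.9 kcal/mol in electronic energy, 20.7 kcal/mol in free energy; the correction is +13.8 kcal/mol. By itself the entropy term is +13.3 kcal/mol: two molecules that moved freely are one unit at the saddle point, and that motion is now vibration. 201 reactions counted for the class: a median correction of +13.1 kcal/mol, four in five between +12.0 kcal/mol and +14.2 kcal/mol; here it lies inside that range. A margin of 1.1 kcal/mol around the electronic barrier plus 13.1 kcal/mol took in at least four in five of these reactions: keep it for a further reaction. Here: 6.9 kcal/mol plus 13.1 kcal/mol makes 20.0 kcal/mol, against 20.7 kcal/mol computed: 0.7 kcal/mol apart, inside the margin.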